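`COC(=O)[C:5]1=[C:9](c2ccccc2F)[N:7](C)[C:4](=[O:3])[C:2]1=[O:8]>>COC(=O)[C:5](/[C:9](c1ccccc1F)=[N:7]/C)=[C:2]=[O:8].[C-:4]#[O+:3]`

`COC(=O)[C:5]1=[C:9](C(F)(F)F)[N:7](C)[C:4](=[O:3])[C:2]1=O>>COC(=O)[C:5](/[C:9](C(F)(F)F)=[N:7]/C)=[C:2]=O.[C-:4]#[O+:3]`

As drawn, from left to right, either reaction is a loss of carbon monoxide from a pyrrole-2,3-dione to an imidoylketene.

What stays the same in the 2-fluorophenyl member and the trifluoromethyl member is the ring: five-membered, built from four carbons and one nitrogen, and carrying a methyl group on the nitrogen and a methyl ester on a ring carbon. In both reactants C5 bears the ester group and is double-bonded to C9, and N7 bears the methyl group. C4 and C2 are adjacent carbonyl carbons, with C4 bonded to N7 and to O3, and C2 bonded to C5. Two bonds break in each reaction, N7-C4 and C4-C2. No bond forms. C4 leaves the ring with O3, C4-O3 rises to a triple bond, and an open chain remains. In that chain N7-C9 rises to a double bond, C5-C9 drops to a single bond, and C2-C5 rises to a double bond, so C2 and its oxygen end up in a ketene unit and N7 becomes an imine nitrogen with its methyl group in place.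

The one change between the members is the group on C9: a phenyl ring with fluorine on the carbon next to the point of attachment in the 2-fluorophenyl member, and a trifluoromethyl group in the trifluoromethyl member. Each group is bonded to C9 through carbon. C9 is an end of neither broken bond, yet both of its ring bonds change order, and it stands next to N7, an end of N7-C4. The products of each reaction are carbon monoxide and an imidoylketene that carries the varied group on C9.

A gap is called only where it is larger than 1.0 kcal/mol; one set of geometries, from B3LYP-D3(BJ)/def2-SVP, serves both levels; the zero of both barriers is the reactant at its lowest located minimum; electronic energy and the gas phase hold for every barrier here.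

The 2-fluorophenyl member comes to a barrier of 45.4 kcal/mol at B3LYP-D3(BJ)/def2-SVP, the trifluoromethyl member to one of 43.3 kcal/mol; the gap is 2.1 kcal/mol, and the lower barrier is the trifluoromethyl member's.

At ωB97M-V/def2-TZVP the calculation gives 42.7 kcal/mol for the 2-fluorophenyl member and 41.1 kcal/mol for the trifluoromethyl member; the trifluoromethyl member's is the lower by 1.6 kcal/mol.

Between B3LYP-D3(BJ)/def2-SVP and ωB97M-V/def2-TZVP the two barriers move by -2.7 kcal/mol (the 2-fluorophenyl member) and -2.2 kcal/mol (the trifluoromethyl member); taken as the trifluoromethyl member's barrier less the 2-fluorophenyl member's, the gap is -2.1 kcal/mol at B3LYP-D3(BJ)/def2-SVP and -1.6 kcal/mol at ωB97M-V/def2-TZVP, a move of 0.5 kcal/mol.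

Among 202 counted pairs that 139 reactions of the class form, by size, the median move is 2.7 kcal/mol for a barrier and 0.5 kcal/mol for a gap, and eight gaps of ten move by 1.0 kcal/mol or less; of the 139 pairs whose gap is called at B3LYP-D3(BJ)/def2-SVP, the order is kept at ωB97M-V/def2-TZVP by 118, turned round by none and too close to call for 21; this pair is one of those counted.

With a further pair of the class in view, the gap at ωB97M-V/def2-TZVP is usually found within 1.0 kcal/mol of the gap at B3LYP-D3(BJ)/def2-SVP; the barriers themselves move at least twice as far: 2.7 kcal/mol in the median against 0.5 kcal/mol; how true either level is lies outside these numbers.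

With 0.5 kcal/mol, the move of this pair's gap lies within the 1.0 kcal/mol that eight of ten keep; the pair's order holds: the trifluoromethyl member has the lower barrier at B3LYP-D3(BJ)/def2-SVP and at ωB97M-V/def2-TZVP.

How often such an estimate holds was counted on some computed cases of the class; for further cases it may hold less often.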